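Which bonds have to be made and which broken in `CC(=O)O/[CH:1]=[CH:3]\[CH:5]=[CH2:4].O=C/[CH:6]=[CH:2]/Cl>>CC(=O)O[C@H:1]1[CH:3]=[CH:5][CH2:4][C@@H:6](C=O)[C@@H:2]1Cl`? As drawn, from left to right, this step is a Diels-Alder reaction. Two carbon-carbon bonds have to be made, C4-C6 and C1-C2, and no bond is lost outright; the other changes are changes of bond order within the two carbon frameworks. The diene `[CH2:4]=[CH:5]/[CH:3]=[CH:1]\OC(C)=O` is a chain of four carbons, running C1, C3, C5, C4, with double bonds at C1-C3 and C4-C5 and a single bond at C5-C3. C4 is a methylene end with no substituent. C1 carries the oxygen of an acetate ester group, and that oxygen stands cis to C5 across C1-C3. C3 and C5 each bear one hydrogen. The dienophile `O=C/[CH:6]=[CH:2]/Cl` has one carbon-carbon double bond, C6-C2. C6 bears a formyl group and C2 a chlorine atom, the two substituents stand trans across that bond, and each of these carbons also bears one hydrogen. In the new bonds, the methylene end C4 joins the formyl-bearing C6, and the oxygen-bearing C1 joins the chlorine-bearing C2. C3-C1 drops to a single bond, as do C4-C5 and C6-C2, and C5-C3 rises to a double bond. At the saddle point the reacting atoms form a ring of six atoms, with the diene s-cis and the approach exo. The product holds a new six-membered carbocycle whose one double bond is C5-C3. In it C1 bears the acetate oxygen, C2 the chlorine and C6 the formyl group, each of the three being a stereocentre as drawn, and C4 is a ring methylene. Gas phase, electronic energies, barriers from the separated molecules; the geometries come from B3LYP-D3(BJ)/def2-SVP. The barrier of this step: 18.7 kcal/mol at M06-2X/def2-TZVP; 19.2 kcal/mol at ωB97M-V/def2-TZVP; the move, +0.5 kcal/mol. Its class, 3,831 steps computed alike, has a median of +0.7 kcal/mol for that change, with eight of ten from -0.2 kcal/mol to +1.2 kcal/mol: this step lies inside that span. A next step of this class computed alike: its barrier at M06-2X/def2-TZVP plus the class's median, give or take 0.9 kcal/mol, is what to expect at ωB97M-V/def2-TZVP: it held in eight of ten or more of these steps. For this step too the sum came within the allowance: 19.4 kcal/mol, 0.2 kcal/mol from its barrier at ωB97M-V/def2-TZVP.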